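`CC[C:9](=[O:6])/[C:5](c1ncco1)=[C:8](/C)[O:4][C:3](C)=O>>CC/[C:9]([O:6][C:3](C)=O)=[C:5](\c1ncco1)[C:8](C)=[O:4]`

`CC[C:9](=[O:6])/[C:5](c1ccoc1)=[C:8](/C)[O:4][C:3](C)=O>>CC/[C:9]([O:6][C:3](C)=O)=[C:5](\c1ccoc1)[C:8](C)=[O:4]`

The two reactions drawn here belong to one class: read from left to right, each is a 1,5-shift of an acyl group between the two oxygens of an enol ester of a 1,3-dicarbonyl compound.

The single change between the two structures is the ring on C5: the oxazol-2-yl member carries an oxazol-2-yl group there, the 3-furyl member a 3-furyl group. Each ring is five-membered. The oxazole ring holds one oxygen, one nitrogen and three carbons and is attached through the carbon between its two heteroatoms; the furan ring holds one oxygen and four carbons and is attached through a carbon that has no bond to that oxygen.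

In the reactant of each member, C8 bears a methyl group and the ester oxygen O4 and is joined to C5 by a double bond. C9 is a ketone carbon with an ethyl group and the carbonyl oxygen O6, and the acetyl carbon C3 is bonded to O4. In both members O6-C3 forms and O4-C3 breaks. C8-O4 rises to a double bond and O6-C9 drops to a single bond; C9-C5 rises to a double bond and C5-C8 drops to a single bond. The changed ring stands on neither oxygen and not on C3: C5 lies next to C8 and C9, the carbons that hold O4 and O6, and as drawn it forms and breaks no bond. Each product is an isomeric enol ester, with the acetyl group on O6, C9 as the enol carbon bearing the ethyl group, C8 as a methyl ketone carbon, and the ring still on C5.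

The zero of both barriers is the reactant at its lowest located minimum; a gap is called only where it is larger than 1.0 kcal/mol; no structure is optimised anew for the other kind of energy: geometries and harmonic frequencies are those of B3LYP-D3(BJ)/def2-SVP; all barriers here come from one level, B3LYP-D3(BJ)/def2-SVP, in the gas phase; a free energy here means 298.15 K and an ideal gas at 1 atm for every molecule.

The oxazol-2-yl member comes to a barrier of 10.8 kcal/mol in electronic energy, the 3-furyl member to one of 12.2 kcal/mol; the oxazol-2-yl member's is the lower by 1.4 kcal/mol.

For the oxazol-2-yl member the barrier in free energy is 12.4 kcal/mol, for the 3-furyl member it is 13.2 kcal/mol: 0.8 kcal/mol apart, and so too close to call.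

The barriers move by +1.6 kcal/mol for the oxazol-2-yl member and by +1.0 kcal/mol for the 3-furyl member between electronic energy and free energy; the gap, the 3-furyl member's barrier less the oxazol-2-yl member's, goes from +1.4 kcal/mol to +0.8 kcal/mol: a move of 0.6 kcal/mol.

Across 311 counted pairs of 235 reactions in this class, by size, the median move is 0.6 kcal/mol for a barrier and 0.4 kcal/mol for a gap, and eight gaps of ten move by 0.7 kcal/mol or less; the order that is called in electronic energy, in 175 pairs, stands in free energy in 148, is turned round in none and is too close to call in 27; this pair is one of those counted.

Where a further pair of the class comes in, the estimate of the gap in free energy is the gap in electronic energy, to within 0.7 kcal/mol in eight cases of ten; a barrier by itself moves by 0.6 kcal/mol in the median, more than a gap (0.4 kcal/mol) but less than twice as far; none of these numbers says how accurate the harmonic treatment is.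

With 0.6 kcal/mol, the move of this pair's gap lies within the allowance of 0.7 kcal/mol; and the order that is called in electronic energy cannot be called in free energy.

How often such an estimate holds was counted on some computed cases of the class; for further cases it may hold less often.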